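Which bonds have to be made and broken in `C[C:8]([CH:7]=[CH2:2])=[CH2:6].C[CH:1]=[S:9]>>C[C:8]1=[CH:7][CH2:2][C@@H:1](C)[S:9][CH2:6]1`? As drawn, from left to right, this step is a hetero-Diels-Alder reaction of a diene with a thiocarbonyl compound. Left side, for my notes: the diene `[CH2:2]=[CH:7][C:8](=[CH2:6])C`, a chain C2, C7, C8, C6 with double bonds at both ends of it and a methyl group on C8, plus the thiocarbonyl compound `C[CH:1]=[S:9]`, whose C1 carries a methyl group and one hydrogen. Right side: `C[C:8]1=[CH:7][CH2:2][C@@H:1](C)[S:9][CH2:6]1`, a six-membered ring of C8, C7, C2, C1, S9 and C6, with sulfur as its one heteroatom. C2-C1 forms, joining a methylene end of the diene to the thiocarbonyl carbon. C6-S9 forms, joining the other methylene end to sulfur. C2-C7, C8-C6 and C1-S9 each drop to a single bond, and C7-C8 rises to a double bond. C1 is a stereocentre in the product, drawn with one configuration. One set of geometries, optimised at B3LYP-D3(BJ)/def2-SVP, serves both levels; reaction energies are differences between the separate, relaxed molecules of the two sides; all energies are electronic energies in the gas phase. This step's reaction energy reads -42.3 kcal/mol at M06-2X/def2-TZVP and -43.5 kcal/mol at ωB97M-V/def2-TZVP: the reaction energy shifts by -1.2 kcal/mol. Within the class, over 160 counted steps, the shift has its median at -2.8 kcal/mol; -4.3 kcal/mol to -1.4 kcal/mol holds eight of ten; this step, one of those counted, lies over that span. On a further step of the class, the class's rule gives that step's reaction energy at ωB97M-V/def2-TZVP as the one at M06-2X/def2-TZVP less 2.8 kcal/mol; 1.5 kcal/mol is the margin, that span's farthest reach from its median; it is the shift's spread that the margin measures: how near either level comes to the true value is another matter; in this class the margin exceeds half of the median shift (1.5 kcal/mol against 2.8 kcal/mol): eight of ten counted steps shift the same way, by anything from -4.3 kcal/mol to -1.4 kcal/mol, so the rule gives the direction rather than the size. Applied to this step, the rule turns -42.3 kcal/mol into -45.1 kcal/mol (less 2.8 kcal/mol); the calculation at ωB97M-V/def2-TZVP has -43.5 kcal/mol; the difference, 1.6 kcal/mol, is outside the margin; the rule aside, only 1.2 kcal/mol separates the value at M06-2X/def2-TZVP from the value at ωB97M-V/def2-TZVP: the estimate lies further off than that.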